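`c1(C(c2ccccc2)(c2ccccc2)c2ccccc2)c[c:5]c(OC[CH:4]=[CH2:1])c(c1)O`

One bond has to be made, C4-C5, and none is drawn as broken in `c1(C(c2ccccc2)(c2ccccc2)c2ccccc2)c[c:5]c(OC[CH:4]=[CH2:1])c(c1)O>>[C@@H:4]1([CH2:1])[c:5]2c(c(cc(C(c3ccccc3)(c3ccccc3)c3ccccc3)c2)O)OC1`. C1-C4, the double bond of the allyl group, turns into a single bond. C5 is the ring carbon that carries the unpaired electron and no hydrogen. One of its neighbours bears the oxygen of the allyl ether, and that oxygen is tied through a methylene group to C4, so three atoms link C5 and C4. The next ring carbon beyond the oxygen-bearing one carries a hydroxyl group, and a triphenylmethyl group stands on the ring two positions from C5 on the other side. In the product, C1 is a methylene group that bears the unpaired electron, attached to the new ring at C4. In kind, the step is a closure of a five-membered ring by an aryl radical onto an allyl group.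

How long is the forming bond at the saddle point, and what has become of the double bond there? The transition state shows C4-C5 at 2.30 Å in the transition structure and C1-C4 at 1.35 Å in the transition state. For comparison, the reactant shows C1-C4 at 1.32 Å at the start of the path. The product shows C4-C5 measuring 1.52 Å at the path's product end and C1-C4 at 1.48 Å at the product end of the path.

What is the barrier, and where does the step end? For the energies below, barriers count from the path's first minimum, as gas-phase electronic energy. A neural network potential named OrbMol v2 gave the energies and structures. The ring closure has a 3.4 kcal/mol barrier. For the step as drawn, the computation gives a reaction energy of -32.4 kcal/mol, between the two end minima. The path was traced from a single starting conformer. The potential stands in for ωB97M-V with def2-TZVPD.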